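`C[C:7](=[O:5])[C@@H:4](c1ccncc1)[SiH3:6]`

Si6-O5 has to be made and Si6-C4 has to be broken in `C[C:7](=[O:5])[C@@H:4](c1ccncc1)[SiH3:6]>>C/[C:7]([O:5][SiH3:6])=[CH:4]\c1ccncc1`: what are the two molecules, and what changes at each reacting atom?

The step drawn here, read from left to right, is a 1,3-shift of a silyl group from carbon to oxygen.

The reactant, `C[C:7](=[O:5])[C@H:4]([SiH3:6])c1ccncc1`, is a ketone. C7 is its carbonyl carbon: it bears a methyl group, is double-bonded to O5 and is singly bonded to C4. C4 bears one hydrogen, a pyridine ring joined through the ring carbon opposite the ring nitrogen, and Si6, which carries three hydrogens. With C7 as the fourth, these are four different groups, and C4 is a stereocentre with its configuration drawn. O5 has C7 as its one partner on this side.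

The product, `C/[C:7](=[CH:4]\c1ccncc1)[O:5][SiH3:6]`, is a silyl enol ether. Si6-O5 is the new bond, and O5 now links C7 to Si6. C4-C7 rises to a double bond, and C7-O5 drops to a single bond. C4 has three partners on this side, hydrogen, the ring and C7, and is a stereocentre no longer. The new double bond is drawn with the pyridine ring and the methyl group on the same side, and the ring and O5 on opposite sides.

By reaction energy is meant the difference between the reactant and the product, each at its lowest located minimum; electronic energies in the gas phase are used throughout; one set of geometries, optimised at B3LYP-D3(BJ)/def2-SVP, serves both levels.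

From B3LYP-D3(BJ)/def2-SVP to B3LYP-D3(BJ)/def2-TZVP this step's reaction energy goes from -8.5 kcal/mol to -11.8 kcal/mol; that is a shift of -3.3 kcal/mol.

Among the 203 steps counted for this class, the median shift is -2.5 kcal/mol, with eight of ten between -3.3 kcal/mol and -1.8 kcal/mol; this step is among those counted and lies at the lower end of that span.

For a further step in this class, take 2.5 kcal/mol off its reaction energy at B3LYP-D3(BJ)/def2-SVP to estimate the one at B3LYP-D3(BJ)/def2-TZVP, give or take 0.8 kcal/mol, that span's farthest reach from its median; the margin tells how well the one level can stand in for the other in this class, not how accurate either is.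

Worked on this step, -8.5 kcal/mol less 2.5 kcal/mol makes -11.0 kcal/mol; the value computed at B3LYP-D3(BJ)/def2-TZVP is -11.8 kcal/mol; the difference, 0.8 kcal/mol, is inside the margin.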